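In `O=[C:9]1[CH:8]=[CH:6][C@H:7]1c1ccco1` the ring holds four carbon atoms: C9, C8, C6 and C7. C9 is the carbonyl carbon and carries the exocyclic oxygen. C7 stands next to it in the ring and carries one hydrogen and a furan ring, joined through the furan carbon beside the furan oxygen. C8 and C6 share the ring double bond, and each carries one hydrogen. C8 thus links the carbonyl carbon to the double bond, and C6 links the double bond to the furan-bearing carbon. On the product side stands `O=[C:9]=[CH:8]/[CH:6]=[CH:7]/c1ccco1`, an open chain with the furan ring still on C7. Comparing the two drawings, C9-C7 breaks. C9-C8 rises to a double bond, C6-C7 rises to a double bond, and C8-C6 drops to a single bond. As drawn, from left to right, this step is an electrocyclic ring opening of a cyclobutenone to a vinylketene.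

How high is the saddle point of this one step, and what number does each way of quoting it give? How far does that number move from one kind of energy to the next, and from one level to another on the same geometries? Where does the path end? In what follows, energies are given in electronic energy at ωB97M-V/def2-TZVP//B3LYP-D3(BJ)/def2-SVP in the gas phase and a barrier is counted from the minimum at the reactant end of the path, unless something else is named.

The calculation finds for the step a 22.8 kcal/mol barrier in electronic energy above the minimum at the reactant end of the path at ωB97M-V/def2-TZVP//B3LYP-D3(BJ)/def2-SVP in the gas phase. Zero-point energy enters next, with a 21.1 kcal/mol barrier in electronic energy with zero-point energy above the minimum at the reactant end of the path at ωB97M-V/def2-TZVP//B3LYP-D3(BJ)/def2-SVP in the gas phase. Enthalpy comes after it, with a 21.1 kcal/mol barrier in enthalpy above the minimum at the reactant end of the path at ωB97M-V/def2-TZVP//B3LYP-D3(BJ)/def2-SVP in the gas phase. Free energy brings a 21.2 kcal/mol barrier in free energy (harmonic, 1 atm) above the minimum at the reactant end of the path at ωB97M-V/def2-TZVP//B3LYP-D3(BJ)/def2-SVP in the gas phase. Treating the low modes differently brings a 21.1 kcal/mol barrier in free energy (low modes after Grimme, 1 atm) above the minimum at the reactant end of the path at ωB97M-V/def2-TZVP//B3LYP-D3(BJ)/def2-SVP in the gas phase. For a dissolved species, the standard state is the reference concentration at which its free energy is quoted. On that footing the harmonic treatment brings a 21.2 kcal/mol barrier in free energy (harmonic, 1 M) above the minimum at the reactant end of the path at ωB97M-V/def2-TZVP//B3LYP-D3(BJ)/def2-SVP in the gas phase. The low-mode treatment on the same footing brings a 21.1 kcal/mol barrier in free energy (low modes after Grimme, 1 M) above the minimum at the reactant end of the path at ωB97M-V/def2-TZVP//B3LYP-D3(BJ)/def2-SVP in the gas phase.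

The passage from one kind of energy to another can also be told as a shift at the level of the geometry. For enthalpy, the barrier, counted from the minimum at the reactant end of the path, falls by 1.7 kcal/mol when enthalpy takes the place of electronic energy at B3LYP-D3(BJ)/def2-SVP in the gas phase. For free energy, the barrier, counted from the minimum at the reactant end of the path, falls by 1.6 kcal/mol when free energy (harmonic, 1 atm) takes the place of electronic energy at B3LYP-D3(BJ)/def2-SVP in the gas phase.

What remains is the electronic energy itself, recomputed on unchanged structures. Side by side, the barrier in electronic energy above the minimum at the reactant end of the path in the gas phase, always with the saddle point and the minima on both sides as optimised at B3LYP-D3(BJ)/def2-SVP, comes to 17.8 kcal/mol at B3LYP-D3(BJ)/def2-SVP, 22.7 kcal/mol at M06-2X/6-31G(d), 23.1 kcal/mol at ωB97X-D/6-311+G(d,p) and 22.8 kcal/mol at ωB97M-V/def2-TZVP. Each of the other levels can be set against the one that supplied the geometries. Set against B3LYP-D3(BJ)/def2-SVP, M06-2X/6-31G(d)//B3LYP-D3(BJ)/def2-SVP raises the barrier, counted from the minimum at the reactant end of the path, by 4.9 kcal/mol; both barriers are in electronic energy in the gas phase. Set against B3LYP-D3(BJ)/def2-SVP, ωB97X-D/6-311+G(d,p)//B3LYP-D3(BJ)/def2-SVP raises the barrier, counted from the minimum at the reactant end of the path, by 5.3 kcal/mol; both barriers are in electronic energy in the gas phase.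

The last question concerns the far end of the path. The step shows a reaction energy that comes to -11.1 kcal/mol in electronic energy between the minima at the two ends of the path at B3LYP-D3(BJ)/def2-SVP in the gas phase. It also shows a reaction energy that comes to -6.2 kcal/mol in electronic energy between the minima at the two ends of the path at ωB97M-V/def2-TZVP//B3LYP-D3(BJ)/def2-SVP in the gas phase.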